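`C[C@:2]12[CH:5]=[CH:10][C@H:7]([CH2:11][CH2:9]1)[C:6]([N+](=O)[O-])=[C:4]2C(F)(F)F`

I start with the groups. A methyl group sits on C2, and C7 carries hydrogen. C4, next to C2, bears the trifluoromethyl group. C6, next to C7, bears the nitro group. C9 and C11 are two methylene carbons that bridge C2 and C7. Here is the step as drawn: `C[C@:2]12[CH:5]=[CH:10][C@H:7]([CH2:11][CH2:9]1)[C:6]([N+](=O)[O-])=[C:4]2C(F)(F)F>>C[c:2]1[cH:5][cH:10][cH:7][c:6]([N+](=O)[O-])[c:4]1C(F)(F)F.[CH2:11]=[CH2:9]`.

As drawn, from left to right, this step is a retro-Diels-Alder loss of an alkene from a bicyclooctadiene to an arene.

Two bonds break: C2-C9 and C7-C11. C11-C9 rises to a double bond. That bridge leaves as `C=C`. The six-membered ring stays behind as the benzene ring of `Cc1cccc([N+](=O)[O-])c1C(F)(F)F`.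

What should that cost? The forecaster reasoned that the new benzene ring would be the driving force. It thought that this gain would be felt along the path and would ease the barrier. It judged the nitro and trifluoromethyl groups to be a mild brake. The forecaster expected the step to release energy overall.

Now I fix my terms. The setting, unless another is named: electronic energy, ωB97M-V/def2-TZVP//B3LYP-D3(BJ)/def2-SVP, the gas phase, with a barrier measured from the reactant at its lowest located minimum.

I start with the bare saddle point. The calculation places it at a 35.5 kcal/mol barrier in electronic energy above the reactant at its lowest located minimum at ωB97M-V/def2-TZVP//B3LYP-D3(BJ)/def2-SVP in the gas phase.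

The blind forecast of 34.0 kcal/mol for the barrier in electronic energy above the reactant at its lowest located minimum at ωB97M-V/def2-TZVP//B3LYP-D3(BJ)/def2-SVP in the gas phase came out 1.5 kcal/mol too low, which counts as a hit.

I take the kinds of energy one at a time. Zero-point energy comes first, with a 32.7 kcal/mol barrier in electronic energy with zero-point energy above the reactant at its lowest located minimum at ωB97M-V/def2-TZVP//B3LYP-D3(BJ)/def2-SVP in the gas phase.

The enthalpy of activation is the enthalpy difference between saddle point and reactant, with zero-point and thermal energy counted in and the entropy term left out. For this kind I have a 33.1 kcal/mol barrier in enthalpy above the reactant at its lowest located minimum at ωB97M-V/def2-TZVP//B3LYP-D3(BJ)/def2-SVP in the gas phase.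

Free energy is next, at a 32.5 kcal/mol barrier in free energy (harmonic, 1 atm) above the reactant at its lowest located minimum at ωB97M-V/def2-TZVP//B3LYP-D3(BJ)/def2-SVP in the gas phase. The treatment of the low modes brings me to a 32.4 kcal/mol barrier in free energy (low modes after Grimme, 1 atm) above the reactant at its lowest located minimum at ωB97M-V/def2-TZVP//B3LYP-D3(BJ)/def2-SVP in the gas phase.

Then I switch the standard state. The harmonic count gives a 32.5 kcal/mol barrier in free energy (harmonic, 1 M) above the reactant at its lowest located minimum at ωB97M-V/def2-TZVP//B3LYP-D3(BJ)/def2-SVP in the gas phase. The count with the treated low modes gives a 32.4 kcal/mol barrier in free energy (low modes after Grimme, 1 M) above the reactant at its lowest located minimum at ωB97M-V/def2-TZVP//B3LYP-D3(BJ)/def2-SVP in the gas phase.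

Where does the count begin? There is one reactant here, and the end of the path is a starting point of its own. From that minimum I get a 35.5 kcal/mol barrier in electronic energy above the minimum at the reactant end of the path at ωB97M-V/def2-TZVP//B3LYP-D3(BJ)/def2-SVP in the gas phase.

Now I go to where the step leads. The path ends with a reaction energy of 1.3 kcal/mol in electronic energy between the minima at the two ends of the path at ωB97M-V/def2-TZVP//B3LYP-D3(BJ)/def2-SVP in the gas phase. The same ends show a reaction energy of -4.2 kcal/mol in electronic energy between the minima at the two ends of the path at B3LYP-D3(BJ)/def2-SVP in the gas phase. The separated molecules show a reaction energy of 5.2 kcal/mol in electronic energy between the separate, relaxed molecules of the two sides at ωB97M-V/def2-TZVP//B3LYP-D3(BJ)/def2-SVP in the gas phase.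

The blind forecast of -32.0 kcal/mol for the reaction energy in electronic energy between the separate, relaxed molecules of the two sides at ωB97M-V/def2-TZVP//B3LYP-D3(BJ)/def2-SVP in the gas phase came out 37.2 kcal/mol too low.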